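The forecaster could see the structures and the bonds that change, and it could see no number from the calculation. The reaction as drawn is `C1([C@@H]([N:9]([C@@H](C=1O)O)[C@@H](C)C(=O)O)c1ccccc1)C(=O)C.N(C([CH2:4][Cl:8])=O)C>>CNC(=O)[CH2:4][N@+:9]1([C@@H](C)C(=O)O)[C@H](O)C(O)=C(C(C)=O)[C@@H]1c1ccccc1.[Cl-:8]`. In kind, the step is a displacement of halide from an alkyl halide by a tertiary amine. On the left stand two neutral molecules. N9 sits in a five-membered ring that also carries a phenyl group, and C4 is the methylene carbon between the amide carbonyl and Cl8. On the right N9 bears a positive charge and Cl8 is chloride. N9-C4 forms and C4-Cl8 breaks.

The forecaster reasoned that nothing around the two molecules would carry the growing separation of charge. It expected the step to be costly for that reason. The forecaster judged N9 a poor nucleophile. It reasoned that the three branched carbons around N9 should raise the barrier. It thought the neighbouring hydroxyl and acid groups would weaken the lone pair. It thought the carbonyl next to C4 would help the displacement. It expected the departing chloride to be caught by the acid, the ring hydroxyl groups or the amide hydrogen. That contact should offset part of the charge penalty. Bringing the two molecules together should add a further penalty to the free energy. The forecaster concluded that these costs and helps would fix the barrier. At the saddle point the forecaster expected C4-Cl8 to be stretched, with chloride held by those same contacts. It expected the groups around N9 to lengthen N9-C4 somewhat.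

A neural network potential named OrbMol v2 provided the energies and geometries. Energies are gas-phase free energy (Grimme's treatment of low modes, 298 K, 1 atm), measured from the separated molecules, where nothing else is named. For this step the computation gives a barrier of 49.5 kcal/mol. The blind guess of 38.0 kcal/mol for the barrier lies 11.5 kcal/mol under the calculated value. The path started from one initial conformer.

Now the transition state itself. Wiberg bond orders and charges stem from GFN2-xTB. The substrate has given up charge at the transition state, and the chloroacetamide has taken up charge at the saddle point. The leaving chlorine comes next. On the reactant side the chloroacetamide has C4-Cl8 measuring 1.79 Å at the start of the path. The saddle point shows a C4-Cl8 bond order of 0.44 at the saddle point and a C4-Cl8 distance of 2.45 Å in the transition state. The guess of 2.40 Å for C4-Cl8 is 0.05 Å shorter than the calculated value. On the nitrogen side, the product has N9-C4 measuring 1.51 Å at the path's end. The saddle point shows an N9-C4 bond order of 0.41 in the transition state and an N9-C4 distance of 2.01 Å at the saddle. The guess of 2.00 Å for N9-C4 is 0.01 Å shorter than the calculated value. The potential mimics ωB97M-V in def2-TZVPD.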